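`c1ccc([C:5]#[N+:3][S-:8])cc1.COC(=O)CC[C:2]#[CH:9]>>COC(=O)CC[c:2]1[c:5](-c2ccccc2)[n:3][s:8][cH:9]1`

`c1ccc([C:5]#[N+:3][S-:8])cc1.C1COC(C[C:2]#[CH:9])O1>>c1ccc(-[c:5]2[n:3][s:8][cH:9][c:2]2CC2OCCO2)cc1`

One class holds both reactions shown: taken from left to right as drawn, either one is a 1,3-dipolar cycloaddition of a nitrile sulfide to an alkyne.

The single change between the two structures is one group: the (methoxycarbonyl)methyl member bears a (methoxycarbonyl)methyl group where the 1,3-dioxolan-2-yl member bears a 1,3-dioxolan-2-yl group. The first is attached through its own methylene carbon, which carries the ester group; the second is attached through the ring carbon between the two oxygens of a dioxolane ring. In each member the left-hand side consists of two molecules. One is benzonitrile sulfide, with a phenyl ring on C5, a triple bond from C5 to N3, a positive formal charge on N3 and a negative formal charge on S8. The other is a terminal alkyne, with a triple bond from C2 to C9 and a hydrogen on C9. The right-hand side is one molecule containing a five-membered isothiazole ring. Its ring runs C2, C5, N3, S8, C9 and back to C2, with the phenyl ring on C5. Two bonds form, C5-C2 and S8-C9. The triple bonds C5-N3 and C2-C9 are gone, each of these atom pairs being joined by a ring bond on the right-hand side, and the two formal charges are gone as well. The changed group stands further off than the atoms whose bonds change: on both sides it is attached to a methylene carbon, and that methylene is bonded to C2.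

Both reaction energies are defined alike: the difference between the separate, relaxed molecules of the two sides, with the left-hand side subtracted; the four numbers rest on the structures optimised at B3LYP-D3(BJ)/def2-SVP; what is compared throughout is the electronic reaction energy in the gas phase; lower means more negative or less positive, and a lower member is named only where the two differ by more than 1.0 kcal/mol.

The (methoxycarbonyl)methyl member has a reaction energy of -77.0 kcal/mol at M06-2X/def2-TZVP, the 1,3-dioxolan-2-yl member one of -79.8 kcal/mol; the difference comes to 2.8 kcal/mol, and the lower value belongs to the 1,3-dioxolan-2-yl member.

For the reaction energy at ωB97M-V/def2-TZVP the calculation returns -84.6 kcal/mol for the (methoxycarbonyl)methyl member and -87.2 kcal/mol for the 1,3-dioxolan-2-yl member; the difference comes to 2.6 kcal/mol, and the lower value belongs to the 1,3-dioxolan-2-yl member.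

Subtracting the (methoxycarbonyl)methyl member's reaction energy from the 1,3-dioxolan-2-yl member's gives the energy of a formal exchange: the 1,3-dioxolan-2-yl member's reaction forwards, the (methoxycarbonyl)methyl member's backwards.

Putting ωB97M-V/def2-TZVP in place of M06-2X/def2-TZVP shifts the (methoxycarbonyl)methyl member's reaction energy by -7.6 kcal/mol and the 1,3-dioxolan-2-yl member's by -7.4 kcal/mol; with its sign, the difference is -2.8 kcal/mol before and -2.6 kcal/mol after the change, 0.2 kcal/mol apart.

For this class the count runs over 434 pairs, which draw on 325 reactions: the median sizes are 7.1 kcal/mol for the shift of a reaction energy and 0.2 kcal/mol for the change of a difference; in eight pairs out of ten the change stays at 0.6 kcal/mol or less; of 235 pairs with a lower member at M06-2X/def2-TZVP, that member is still the lower at ωB97M-V/def2-TZVP in 222, the other one in none, and the call is too close in 13; this pair is one of the pairs counted for the class.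

On a further pair from this class, the difference at M06-2X/def2-TZVP serves as the estimate at ωB97M-V/def2-TZVP, to within 0.6 kcal/mol eight times out of ten; in 222 of the 235 ranked pairs the lower member stays the same; for a single reaction energy the median shift is 7.1 kcal/mol: at least twice a difference's 0.2 kcal/mol; the accuracy of either level is not what these counts test.

This pair: a change of 0.2 kcal/mol in the difference, within the 0.6 kcal/mol that covers eight pairs in ten; and the 1,3-dioxolan-2-yl member keeps the lower reaction energy from M06-2X/def2-TZVP to ωB97M-V/def2-TZVP.

How often such an estimate holds was counted on some computed cases of the class; for further cases it may hold less often.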